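A: What the forecaster could see was the structures and the bonds that change, here `c1c(N2CCC(c3ccc(cc3)OC(F)(F)F)CC2)ccc(c1)CNC(=O)c1c2n(nc1)cc[c:1]([Cl:2])c2.C[S-:4]>>c1(N2CCC(CC2)c2ccc(OC(F)(F)F)cc2)ccc(cc1)CNC(c1c2c[c:1](ccn2nc1)[S:4]C)=O.[Cl-:2]`. What it could not see was any number of the calculation.

B: What can be read off that drawing?

A: C1 carries Cl2 in the six-membered ring of the fused bicycle, and the substrate has a carboxamide on the five-membered ring. The methanethiolate carries the negative charge on S4. C1-S4 forms and C1-Cl2 breaks. As drawn, the step is an attack of an anionic nucleophile at an aromatic carbon that carries a halogen.

B: How did the forecaster weigh that ring?

A: The forecaster judged that the ring nitrogen would be a poor acceptor. It thought the carboxamide would give modest help. It judged the ring weakly activated, with no nitro-like acceptor ortho or para to C1.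

B: What kind of step did that suggest?

A: The forecaster expected no deep anionic intermediate. It pictured one concerted displacement with a single transition state, where sulfur arrives as chloride leaves. It expected C1-Cl2 to be clearly stretched there and C1-S4 to be noticeably longer than in the product.

B: And how did it get to a barrier?

A: The forecaster argued that the bare anion would bind strongly at the acidic amide hydrogen and nearby aromatic hydrogens. It reasoned that part of that binding would have to be given up to reach C1. It concluded that the barrier would carry two costs: the poorly activated ring and the lost binding.

B: Now the calculation. What stands behind its numbers?

A: The neural network potential OrbMol v2 produced the structures and energies. Barriers start from the two partners' complex, in gas-phase electronic energy.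

B: How high is the barrier, then?

A: The step comes out with a 5.9 kcal/mol barrier. The blind guess of 24.0 kcal/mol for the barrier turned out 18.1 kcal/mol too high. For the overall step the computation returns a reaction energy that comes to -33.1 kcal/mol between the two end minima, where the products lie together as one complex. The start is one located arrangement of the partners, in one conformer, which need not be the lowest.

B: What does the saddle point look like?

A: GFN2-xTB provided both the charges and the Wiberg bond orders. That structure shows C1-S4 with a bond order of 0.36 in the transition state and C1-Cl2 with a bond order of 0.91. The methanethiolate has given up electron density at the saddle point, and the substrate has taken up electron density at the transition state.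

B: What are the distances for the bond to sulfur?

A: The optimised structures have C1-S4 measuring 1.78 Å at the path's end and C1-S4 at 2.39 Å in the transition structure. The forecast of 2.15 Å for C1-S4 came out 0.24 Å too short.

B: And for the bond to chlorine?

A: Here the two structures have a C1-Cl2 separation of 1.73 Å at the reactant end of the path and C1-Cl2 at 1.79 Å in the transition state. The forecast of 2.12 Å for C1-Cl2 lay 0.33 Å too long. The potential approximates ωB97M-V in def2-TZVPD. A correction fitted to DFT on related steps lowered the energy of the saddle point by three tenths of a kcal/mol.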